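Which bonds have to be made and broken, and between which named atoms, in `C[CH2:3][OH:5].C/[N:6]=[CH:4]/c1cccnc1>>C[CH:3]=[O:5].C[NH:6][CH2:4]c1cccnc1`?

The step drawn here, read from left to right, is an uncatalysed transfer of two hydrogens from an alcohol to an imine.

Let us take the bonds by their labels. H3-C4 and H5-N6 are the two new bonds, and H3-C3 and O5-H5 are the two that break. H3 passes from C3 of the alcohol to C4 of the imine, and H5 passes from O5 to N6.

Two molecules stand on the left. The alcohol is ethanol, `C[CH2:3][OH:5]`: C3 bears a methyl group, O5, H3 and one further hydrogen, and O5 bears H5. The imine is `C/[N:6]=[CH:4]/c1cccnc1`: N6 carries a methyl group and is double-bonded to C4. C4 carries one hydrogen and a pyridine ring, six-membered with one ring nitrogen and joined to C4 at the position meta to that nitrogen.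

Two molecules stand on the right as well. One is acetaldehyde, `C[CH:3]=[O:5]`, in which C3-O5 rises to a double bond and O5 carries no hydrogen. The other is the amine `C[NH:6][CH2:4]c1cccnc1`, in which C4-N6 drops to a single bond. Its N6 bears the former H5 and a methyl group, and its C4 bears the former H3, one other hydrogen and the pyridine ring.

Each reaction energy is taken between the separate, relaxed molecules of the two sides; one set of geometries, optimised at B3LYP-D3(BJ)/def2-SVP, serves both levels; the comparison is of electronic energies in the gas phase.

This step's reaction energy is -0.9 kcal/mol at M06-2X/def2-TZVP and -2.5 kcal/mol at ωB97M-V/def2-TZVP, a shift of -1.6 kcal/mol.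

Over 188 counted steps of this class, the shift has its median at -1.2 kcal/mol; -1.6 kcal/mol to -0.9 kcal/mol holds eight of ten; this step, one of those counted, lies at the lower end of that span.

With a further step of this class in hand, take 1.2 kcal/mol off its reaction energy at M06-2X/def2-TZVP to estimate the one at ωB97M-V/def2-TZVP, with a margin of 0.4 kcal/mol (how far that span reaches from its median); the margin tells how well the one level can stand in for the other in this class, not how accurate either is.

This step by the rule: -0.9 kcal/mol less 1.2 kcal/mol comes to -2.1 kcal/mol; at ωB97M-V/def2-TZVP the calculation gives -2.5 kcal/mol, a gap of 0.4 kcal/mol, inside the margin; without the median shift the two values lie 1.6 kcal/mol apart.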